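I start with the drawing. In `C/[N:9]=[N+:8](\C)[N-:7]C(C)=O` N7 carries an acetyl group and the formal negative charge. N8 carries a methyl group and the formal positive charge. N9 carries a methyl group too. The alkyne `[CH:4]#[C:3]C` is terminal: C4 holds a hydrogen and C3 holds a methyl group. In `[CH:4]#[C:3]C(F)F` a difluoromethyl group stands on C3 in place of that methyl group. Nothing else differs. The product `CC(=O)[N:7]1[CH:4]=[C:3](C)[N:9](C)[N:8]1C` has a five-membered ring. N9-C3 forms and N7-C4 forms. The changed group therefore sits on C3, an atom that gains a bond.

From the structures one would expect the anionic N7 to seek an electron-poor alkyne. The forecaster reasoned that the difluoromethyl group would pull density out of the triple bond. It reasoned that C4 would then be more electrophilic and that N7 would attack there. A methyl group should do the opposite. The forecaster expected the difluoromethyl member to have the lower barrier, and it guessed a size for the gap.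

What follows is electronic energy at ωB97M-V/def2-TZVP on geometries from B3LYP-D3(BJ)/def2-SVP in the gas phase wherever nothing else is named, with each barrier counted from the separated molecules. The blind forecast that the difluoromethyl member would have the lower barrier holds: the barrier in electronic energy above the separated molecules at ωB97M-V/def2-TZVP//B3LYP-D3(BJ)/def2-SVP in the gas phase for the methyl member, 13.8 kcal/mol, is higher than that for the difluoromethyl member, 8.3 kcal/mol. I take the size of the gap now. The barrier in electronic energy above the separated molecules at ωB97M-V/def2-TZVP//B3LYP-D3(BJ)/def2-SVP in the gas phase of the difluoromethyl member lies 5.5 kcal/mol below that of the methyl member. The blind forecast of 2.5 kcal/mol for the gap by which the difluoromethyl member would lie below the other, both barriers taken in electronic energy above the separated molecules at ωB97M-V/def2-TZVP//B3LYP-D3(BJ)/def2-SVP in the gas phase, came out 3.0 kcal/mol too small.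

Now the transition states. The changed group sits on C3. The bond to ask about is N9-C3. N9-C3 at the transition state of the difluoromethyl member, 2.22 Å, is longer than that bond at the transition state of the methyl member, 2.18 Å. I move to the other forming bond, N7-C4. N7-C4 at the transition state of the methyl member, 2.15 Å, is longer than that bond at the transition state of the difluoromethyl member, 2.11 Å.

I read each member alone now, beginning with the methyl one. N9-C3 at the transition state of the methyl member, 2.18 Å, and N7-C4, 2.15 Å, are about the same. The difluoromethyl member comes next. N7-C4 at the transition state of the difluoromethyl member, 2.11 Å, is shorter than N9-C3, 2.22 Å.

I want a second measure beside distance. By bond order is meant the Wiberg bond order in the IAO basis, at B3LYP-D3(BJ)/def2-SVP. I go back to the methyl member. At the transition state of the methyl member, N7-C4 and N9-C3 are about equally far along. Now I set both members side by side. The two members are about the same in the share of its change in bond order that N9-C3 has made and the share of its change in bond order that N7-C4 has made, all at the transition state. Where on the path do the two stand? The transition state is early in both members.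

Where does the step end? The reaction energy in electronic energy between the separate, relaxed molecules of the two sides at ωB97M-V/def2-TZVP//B3LYP-D3(BJ)/def2-SVP in the gas phase for the difluoromethyl member, -69.3 kcal/mol, is lower than that for the methyl member, -64.5 kcal/mol.

One last pair of barriers remains. The barrier in electronic energy above the separated molecules at B3LYP-D3(BJ)/def2-SVP in the gas phase for the methyl member, 8.2 kcal/mol, is higher than that for the difluoromethyl member, 2.3 kcal/mol.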